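Start with the drawing of the starting ketone, `C[C@@H:4]1[CH:6]=[C:9](c2cc(F)cc(F)c2)[CH2:5][C:7]1=[O:2]`. It is a five-membered ring made of C4, C6, C9, C5 and C7. C7 is the carbonyl carbon, double-bonded to O2, and it has a ring neighbour on each side. On one side stands C4, which carries a methyl group and one hydrogen. On the other side stands C5, a plain methylene with two hydrogens. The ring double bond joins C6 and C9, and C9 carries the aryl group with its two fluorines. Only C6 stands between the carbon with the methyl and the carbon with the aryl group.

To lose carbon monoxide, the ring must give up C7. C4-C7 breaks and C5-C7 breaks. C4-C6 rises to a double bond, C9-C5 rises to a double bond, C7-O2 rises to a triple bond, and C6-C9 drops to a single bond. C7 leaves with O2 as carbon monoxide.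

The bonds that change are the same on both paths. What differs is the alkene at C4-C6, and each path goes by the name of that alkene. The Z-alkene path is `C[C@@H:4]1[CH:6]=[C:9](c2cc(F)cc(F)c2)[CH2:5][C:7]1=[O:2]>>C/[CH:4]=[CH:6]\[C:9](c1cc(F)cc(F)c1)=[CH2:5].[C-:7]#[O+:2]`, and the E-alkene path is `C[C@H:4]1[CH:6]=[C:9](c2cc(F)cc(F)c2)[CH2:5][C:7]1=[O:2]>>C/[CH:4]=[CH:6]/[C:9](c1cc(F)cc(F)c1)=[CH2:5].[C-:7]#[O+:2]`. The starting ketones in these drawings are mirror images, and either enantiomer can take either path. In the diene `[CH2:5]=[C:9](/[CH:6]=[CH:4]\C)c1cc(F)cc(F)c1`, the methyl and C9 stand on the same side of the C4-C6 double bond. In the diene `C=C(/C=C/C)c1cc(F)cc(F)c1`, they stand on opposite sides.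

The forecaster reasoned that the outcome would come down to which way the methyl on C4 would swing as C7 left. C5 would offer no preference with only hydrogens on it. An outward swing away from the leaving carbonyl would give the E-alkene. An inward swing would give the Z-alkene and would press the methyl toward the leaving carbonyl and, the forecaster mistakenly thought, the aryl group on C9; in fact that group points out from the opening ring, and an inward methyl turns toward C5. The forecaster expected that the E-alkene path would have the lower barrier. It also guessed a size for the gap between the two barriers.

Energies are given in electronic energy at ωB97M-V/def2-TZVP//B3LYP-D3(BJ)/def2-SVP in the gas phase, unless something else is named, and a barrier is counted from the reactant at its lowest located minimum. On the order of the two barriers, the blind forecast that the E-alkene path would have the lower barrier holds: the barrier in electronic energy above the reactant at its lowest located minimum at ωB97M-V/def2-TZVP//B3LYP-D3(BJ)/def2-SVP in the gas phase on the E-alkene path, 54.6 kcal/mol, is lower than that on the Z-alkene path, 60.3 kcal/mol. The blind forecast of 3.5 kcal/mol for the gap by which the E-alkene path would lie below the other, both barriers taken in electronic energy above the reactant at its lowest located minimum at ωB97M-V/def2-TZVP//B3LYP-D3(BJ)/def2-SVP in the gas phase, came out 2.2 kcal/mol too small.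

The E-alkene path is favoured over the Z-alkene path, of the paths computed. In the calculation, the barrier in electronic energy above the reactant at its lowest located minimum at ωB97M-V/def2-TZVP//B3LYP-D3(BJ)/def2-SVP in the gas phase of the Z-alkene path lies 5.7 kcal/mol above that of the E-alkene path.

What do the two paths leave behind? Each ends in the same carbon monoxide, and the two dienes differ only at the C4-C6 double bond. The reaction energy in electronic energy between the separate, relaxed molecules of the two sides at ωB97M-V/def2-TZVP//B3LYP-D3(BJ)/def2-SVP in the gas phase on the Z-alkene path, 27.0 kcal/mol, is higher than that on the E-alkene path, 24.7 kcal/mol.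

Now back to the top of each barrier. For these structures, the bond orders are of Wiberg's kind, in the IAO basis and the charges are IAO charges, at B3LYP-D3(BJ)/def2-SVP. How far along are the two breaking bonds there? The two paths are about the same in the share of its change in bond order that C4-C7 has made, the charge on C4, the charge on C5 and the charge on C7, all at the transition state. One bond does set the two structures apart, the link from C7 to the methylene carbon: the share of its change in bond order that C5-C7 has made at the E-alkene transition state, 54%, is smaller than that at the Z-alkene transition state, 61%. On the Z-alkene side the two breaking bonds can be read against each other: C4-C7 and C5-C7 are about equally far along at the Z-alkene transition state.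

Set beside the barriers already given stands one further pair: the barrier in electronic energy above the reactant at its lowest located minimum at B3LYP-D3(BJ)/def2-SVP in the gas phase on the E-alkene path, 52.7 kcal/mol, is lower than that on the Z-alkene path, 57.9 kcal/mol.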